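`C/[C:3](O)=[C:7](/C)N[CH:9]=O`

A: Take the ring of atoms in which the bonds change: C3, C7, C9 and H9, a ring of four atoms at the saddle point. The starting molecule is `C/[C:3](O)=[C:7](/C)N[CH:9]=O`.

B: Read it out for me. Where does H9 sit at the start?

A: On C9, the formyl carbon, which also carries the oxygen and is tied to the nitrogen. The nitrogen is bonded to C7, and C7 is doubly bonded to C3, the carbon with the hydroxyl group and a methyl group.

B: And the changes?

A: C9-H9 breaks. C3-H9 forms. C7-C9 forms. C3-C7 drops to a single bond.

B: C7 and C9 both hang on the same nitrogen, so a ring closes in the product.

A: Yes, the product is `C[CH:3](O)[C:7]1(C)N[C:9]1=O`, with a three-membered ring made of one nitrogen and two carbons, the carbonyl group kept on one of them. The hydroxyl carbon stays outside that ring and now bears a hydrogen.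

B: Then the questions. How high is the barrier for this hydrogen shift with ring closure, and what does the number become when other levels are put on the same optimised structures?

A: The convention comes before any energy: the level is B3LYP-D3(BJ)/def2-SVP in the gas phase and the energies are given in electronic energy, unless something else is named; a barrier is counted from the minimum at the reactant end of the path.

B: Go through the levels, then.

A: For the barrier, on the geometries optimised at B3LYP-D3(BJ)/def2-SVP, the saddle point's and those of the minima on both sides, the barrier in electronic energy above the minimum at the reactant end of the path in the gas phase comes to 92.0 kcal/mol at B3LYP-D3(BJ)/def2-SVP, 91.8 kcal/mol at B3LYP/def2-SVP, 91.7 kcal/mol at M06-2X/def2-TZVP and 91.4 kcal/mol at ωB97M-V/def2-TZVP.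

B: Now the energy of the step, end to end. What is it at the geometry's own level?

A: The optimised minima yield a reaction energy in electronic energy between the minima at the two ends of the path at B3LYP-D3(BJ)/def2-SVP in the gas phase that comes to 29.2 kcal/mol. With the dispersion term left out there is a reaction energy in electronic energy between the minima at the two ends of the path at B3LYP/def2-SVP//B3LYP-D3(BJ)/def2-SVP in the gas phase that comes to 29.1 kcal/mol.

B: And the two levels with the other basis set?

A: The third entry is a reaction energy in electronic energy between the minima at the two ends of the path at M06-2X/def2-TZVP//B3LYP-D3(BJ)/def2-SVP in the gas phase that comes to 25.2 kcal/mol. The fourth is a reaction energy in electronic energy between the minima at the two ends of the path at ωB97M-V/def2-TZVP//B3LYP-D3(BJ)/def2-SVP in the gas phase that comes to 25.0 kcal/mol.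

B: Back to the barrier. What are the shifts against the geometry's own level, in the same order?

A: To begin, in electronic energy in the gas phase, the change from B3LYP-D3(BJ)/def2-SVP to B3LYP/def2-SVP//B3LYP-D3(BJ)/def2-SVP moves the barrier, counted from the minimum at the reactant end of the path, by 0.1 kcal/mol, which counts as about the same.

B: Next?

A: Then, in electronic energy in the gas phase, the change from B3LYP-D3(BJ)/def2-SVP to M06-2X/def2-TZVP//B3LYP-D3(BJ)/def2-SVP moves the barrier, counted from the minimum at the reactant end of the path, by 0.3 kcal/mol, which counts as about the same.

B: And the remaining level?

A: There, in electronic energy in the gas phase, the change from B3LYP-D3(BJ)/def2-SVP to ωB97M-V/def2-TZVP//B3LYP-D3(BJ)/def2-SVP moves the barrier, counted from the minimum at the reactant end of the path, by 0.6 kcal/mol, which counts as about the same.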